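I take the step as drawn: `N#Cc1ccc(C[CH2:6][C:2](=O)[CH:7]=[N+:1]=[N-:8])cc1>>N#Cc1ccc(C[CH2:6][CH:7]=[C:2]=O)cc1.[N:1]#[N:8]`. C6-C7 has to form. C6-C2 has to break, and C7-N1 has to break too. C2-C7 rises to a double bond. N1-N8 rises to a triple bond, and those two nitrogen atoms leave as `N#N`. So the chain carbon C6 changes its partner: it starts on the carbonyl carbon C2 and ends on C7, the carbon that carried the diazo group. C2 keeps its oxygen, and `N#Cc1ccc(CCC=C=O)cc1` is what remains. The benzene ring and its cyano group carry no changing bond.

The step drawn here, read from left to right, is a Wolff rearrangement.

Now my questions. How high is the saddle point of this step? What is the reaction energy? How far do those two numbers differ from level to level?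

I fix the structures now. The saddle point and the minima on both sides were optimised at B3LYP-D3(BJ)/def2-SVP in gas phase. Every other level I use is a single point on those geometries.

Unless something else is named, an energy here is an electronic energy at B3LYP-D3(BJ)/def2-SVP in the gas phase, and a barrier is counted from the reactant at its lowest located minimum.

I begin at the geometry's own level. The climb comes out as a barrier of 43.9 kcal/mol in electronic energy above the reactant at its lowest located minimum at B3LYP-D3(BJ)/def2-SVP in the gas phase. For the whole step, the calculation finds a reaction energy in electronic energy between the separate, relaxed molecules of the two sides at B3LYP-D3(BJ)/def2-SVP in the gas phase that comes to -20.5 kcal/mol.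

I keep the basis set and remove the dispersion term. The single point there shows a barrier of 44.6 kcal/mol in electronic energy above the reactant at its lowest located minimum at B3LYP/def2-SVP//B3LYP-D3(BJ)/def2-SVP in the gas phase. For the whole step it shows a reaction energy in electronic energy between the separate, relaxed molecules of the two sides at B3LYP/def2-SVP//B3LYP-D3(BJ)/def2-SVP in the gas phase that comes to -22.7 kcal/mol. On the dispersion term itself, at B3LYP-D3(BJ)/def2-SVP, in electronic energy, the D3(BJ) dispersion term moves the barrier, counted from the reactant at its lowest located minimum, by 0.7 kcal/mol, which counts as about the same.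

Next I change the basis set and put the dispersion term back. I note a barrier of 40.7 kcal/mol in electronic energy above the reactant at its lowest located minimum at B3LYP-D3(BJ)/6-31G(d)//B3LYP-D3(BJ)/def2-SVP in the gas phase. Beside it I note a reaction energy in electronic energy between the separate, relaxed molecules of the two sides at B3LYP-D3(BJ)/6-31G(d)//B3LYP-D3(BJ)/def2-SVP in the gas phase that comes to -21.9 kcal/mol. Set against B3LYP-D3(BJ)/def2-SVP, B3LYP-D3(BJ)/6-31G(d)//B3LYP-D3(BJ)/def2-SVP lowers the barrier, counted from the reactant at its lowest located minimum, by 3.2 kcal/mol, both in electronic energy in the gas phase.

Now I remove the dispersion term once more and stay on that basis set. I write down a barrier of 41.4 kcal/mol in electronic energy above the reactant at its lowest located minimum at B3LYP/6-31G(d)//B3LYP-D3(BJ)/def2-SVP in the gas phase. For the two sides I write down a reaction energy in electronic energy between the separate, relaxed molecules of the two sides at B3LYP/6-31G(d)//B3LYP-D3(BJ)/def2-SVP in the gas phase that comes to -24.1 kcal/mol. Set against B3LYP-D3(BJ)/def2-SVP, B3LYP/6-31G(d)//B3LYP-D3(BJ)/def2-SVP lowers the barrier, counted from the reactant at its lowest located minimum, by 2.5 kcal/mol, both in electronic energy in the gas phase.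

One more functional remains on that basis set, and I take it now. The saddle point stands at a barrier of 40.3 kcal/mol in electronic energy above the reactant at its lowest located minimum at M06-2X/6-31G(d)//B3LYP-D3(BJ)/def2-SVP in the gas phase. The step as a whole has a reaction energy in electronic energy between the separate, relaxed molecules of the two sides at M06-2X/6-31G(d)//B3LYP-D3(BJ)/def2-SVP in the gas phase that comes to -26.4 kcal/mol. Set against B3LYP-D3(BJ)/def2-SVP, M06-2X/6-31G(d)//B3LYP-D3(BJ)/def2-SVP lowers the barrier, counted from the reactant at its lowest located minimum, by 3.6 kcal/mol, both in electronic energy in the gas phase.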